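`C/[CH:3]=[CH:8]\[C:6](O)=[C:9](N)N`

For later me, reading the drawing: a methyl group and a hydrogen on C3, a lone hydrogen on C8, a hydroxyl group on C6 and two amino groups on C9, all along one unbranched chain of four carbons: `C/[CH:3]=[CH:8]\[C:6](O)=[C:9](N)N>>C[CH:3]1[C:9](N)(N)[C:6](O)=[CH:8]1`. In this step a carbon-carbon bond forms, a carbon-carbon single bond becomes a double bond and two carbon-carbon double bonds become single bonds; the steps of its class, steps that start from one molecule, taken from a public data set and computed anew, all share this pattern of bonds between the same elements. The sorting looks at the changing bonds and at which of them share an atom, at nothing beyond in the molecule; the members hold up to 10 non-hydrogen atoms.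

The reactant is an open-chain diene. Its two double bonds are C8-C3 and C6-C9, joined through the single bond C6-C8, and its chain ends are C3 and C9. All three heteroatoms sit on neighbouring atoms at one end of the chain: the hydroxyl oxygen on C6 and both amino nitrogens on C9. C3 and C8 carry none, and the methyl group on C3 is the one carbon substituent on the chain.

The new bond C9-C3 links the two chain ends. C6-C9 drops to a single bond, C8-C3 drops to a single bond, and C6-C8 rises to a double bond. At the saddle point the reacting atoms form a ring of four atoms.

The product is a cyclobutene with its double bond between C6 and C8. The hydroxyl group stands on that double bond, while C9 is a saturated ring carbon bearing both amino groups and C3 a saturated ring carbon bearing the methyl group and a hydrogen.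

Both barriers are electronic energies in the gas phase, counted from the minimum at the reactant end of the path, on geometries from B3LYP-D3(BJ)/def2-SVP. The barrier of this step: 45.0 kcal/mol at B3LYP/def2-SVP; 44.3 kcal/mol at B3LYP-D3(BJ)/def2-SVP; the move, -0.7 kcal/mol. Among the 388 steps of its class computed alike the median move is -0.5 kcal/mol; between -1.2 kcal/mol and +0.1 kcal/mol lie eight of ten: this step lies inside that span. The class's median move, -0.5 kcal/mol, is small: what counts on a next step of this class computed alike is the allowance: the barrier at B3LYP/def2-SVP with the median added came within 0.7 kcal/mol of the barrier at B3LYP-D3(BJ)/def2-SVP in eight of ten or more of these steps. If nothing is added, this step's barrier at B3LYP/def2-SVP is 0.7 kcal/mol off the one at B3LYP-D3(BJ)/def2-SVP; with the median added the sum reads 44.5 kcal/mol and misses by 0.2 kcal/mol: within the allowance. The 388 steps counted include this step.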